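How much does it cost a radical on a pyridine ring to bite onto its own allyl group? Here is the step as drawn: `C1OCC=C(c2c([c:7]c(nc2)N(C[CH:9]=[CH2:1])C(NC)=O)Oc2cncc(OC)c2)C1>>[CH:9]1CN(c2[c:7]([CH2:1]1)c(Oc1cncc(c1)OC)c(cn2)C1=CCOCC1)C(NC)=O`. As drawn, the step is a closure of a six-membered ring by an aryl radical on an allyl group.

As someone who makes molecules like this, I read the drawing before anything else. The reactant is a pyridine ring with an open valence at C7. One neighbour of C7 carries the nitrogen of a methylurea, and that same nitrogen carries the allyl group. The other neighbour of C7 carries an oxygen that links it to a methoxypyridine. In the allyl group, C1 is the terminal methylene carbon, C9 is the inner carbon, and C1-C9 is the double bond.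

One new bond has to form: C1-C7 closes the ring. C1-C9 becomes single, and the product has its radical centre on C9, inside the new ring. Nothing is drawn as breaking outright.

The alkene in the reactant shows C1-C9 measuring 1.32 Å at the start of the path. How close do C1 and C7 have to come at the saddle point, and how much has the alkene stretched there? The computed structure shows C1-C7 at 2.29 Å at the transition state, alongside C1-C9 measuring 1.35 Å at the saddle. The closed ring has C1-C7 of length 1.51 Å at the path's end, alongside C1-C9 measuring 1.48 Å in the path's last minimum.

Now for the climb: gas-phase free energy (298 K, 1 atm, Grimme's treatment of low modes) is meant, counted from the path's first minimum. A neural network potential named OrbMol v2 provided the energies and structures. The ring closure comes out with a 7.2 kcal/mol barrier. And where does the step finish? The calculation puts it at a -35.4 kcal/mol reaction energy from start to end of the path. The path began from a single initial conformer. The potential aims to copy ωB97M-V with def2-TZVPD.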